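Notes to self on the methyl swap between `CC[C:7]([CH3:3])(O)[OH:6]` and `[O:1]=[CH:5]O`. The forecaster's first thought was that the moving methyl group should decide everything. Moving a hydrogen between two oxygens was expected to be cheap. A saturated carbon bridging two other carbons was expected to be costly, since the forecaster reasoned that carbon-carbon bonds resist partial bonding at long range. The forecaster argued that the new acid carbonyl at C7 and the electrophilic C5 would help, but that neither would take away the intrinsic cost of shifting a methyl. That reasoning is what its expected barrier rested on.

For the look of the transition state the forecaster reasoned from the balance of bonds. It reasoned that one carbon-carbon and one oxygen-hydrogen bond are lost and the same kinds are made again, and that one acid carbonyl replaces another. The two sides should therefore be close in energy, and the transition state was expected to be central. The new carbon-carbon contact was expected to sit at a stretched, partly formed length. The hydrogen was expected to stand somewhat closer to its new oxygen than an even split would put it, since the forecaster thought the proton shift would be the further advanced of the two.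

Now the structures as drawn, for my own bookkeeping. The labelled reaction is `O[CH:5]=[O:1].CC[C:7](O)([OH:6])[CH3:3]>>CC[C:7](O)=[O:6].O[CH:5]([OH:1])[CH3:3]`. In the reactant diol, C7 carries the methyl carbon C3, an ethyl group and two hydroxyl groups, one of them O6 with H6. In formic acid, C5 is doubly bonded to O1. In the products, `CC[C:7](=[O:6])O` and `[CH3:3][CH:5](O)[OH:1]`, the methyl group sits on C5 and the former H6 sits on O1. C5-C3 forms and O1-H6 forms. C3-C7 breaks and H6-O6 breaks. C7-O6 rises to a double bond, and C5-O1 drops to a single bond. The reacting atoms C7, C3, C5, O1, H6 and O6 make a ring of six atoms at the transition state.

The RGD1 data set reports no path followed from this saddle point at a DFT level; it assigned the saddle point to this reaction with a trained classifier. The saddle point and the energies are the set's: electronic energies at B3LYP-D3/TZVP in the gas phase, each side as the set optimised it, each molecule on its own. Ours, at B3LYP-D3(BJ)/def2-SVP on the set's geometries, are the bond orders (Wiberg, IAO basis) and the IAO charges.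

Geometry comes before energy here. For the new carbon-carbon contact, the optimised saddle point has a C5-C3 distance of 2.27 Å at the transition state. On that length: the forecast of 2.25 Å for C5-C3 is 0.02 Å shorter than the calculated value and counts as a hit. The bond on the other side of the methyl carbon shows a C3-C7 distance of 2.34 Å. Next the hydrogen, which the saddle point holds at an O1-H6 distance of 1.16 Å. The forecast of 1.25 Å for O1-H6 is 0.09 Å longer than the calculated value and counts as a hit. Its old partner keeps an H6-O6 distance of 1.22 Å.

The bond orders say how much of each change is done. For the two carbon-carbon bonds: C5-C3 has made 37% of its change in bond order, and C3-C7 has made 62% of its change in bond order. For the two bonds to hydrogen: O1-H6 has made 53% of its change in bond order, and H6-O6 has made 54% of its change in bond order. Worth noting for the forming pair that O1-H6 is further along than C5-C3 at the transition state. The two carbon-oxygen bonds of the ring appear as C7-O6 with a bond order of 1.41 at the transition state and C5-O1 with a bond order of 1.37. Over the whole set, the four forming and breaking bonds have made 51% of their change in bond order on average. As to where the transition state sits, the blind forecast that the transition state would be central holds: the transition state is central.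

Energies to finish. The two sides are separated by a -7.8 kcal/mol reaction energy. The way back has a reverse barrier of 66.3 kcal/mol above the separate products. In the forward direction the calculation gives a barrier above the separate reactants that comes to 58.5 kcal/mol. Against that number, the blind forecast of 57.0 kcal/mol for the barrier lies 1.5 kcal/mol under the calculated value and counts as a hit. A second calculation, at the more reliable ωB97M-V/def2-TZVP//B3LYP-D3(BJ)/def2-SVP and with each molecule at its lowest located minimum, gives this step a forward barrier of 72.6 kcal/mol and a reaction energy of -3.3 kcal/mol.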